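What is the barrier of the step `FC(F)(F)[C@H:8]([CH2:4][CH:9]=[CH2:7])[C:6](F)=[CH2:1]>>FC(F)(F)/[CH:8]=[C:6](/F)[CH2:1][CH2:7][CH:9]=[CH2:4]`, and how does its value move with the kind of energy that is quoted?

C8 carries the trifluoromethyl group and one hydrogen, and it is bonded to both C4 and C6. C6 carries a fluorine and is double-bonded to the methylene end C1. C4 is a methylene group joined to C9, and C9 is double-bonded to the methylene end C7. Across the step the new bond C7-C1 forms and C4-C8 breaks. C9-C4 rises to a double bond, C8-C6 rises to a double bond, C7-C9 drops to a single bond and C6-C1 drops to a single bond. At the transition state the reacting atoms form a boat-shaped ring of six atoms.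

As drawn, from left to right, this step is a Cope rearrangement.

From the structures one would expect the trifluoromethyl group on C8 to weaken the breaking bond and to lower the barrier relative to the parent diene. The fluorine on C6 should have a small effect on the barrier. The forecaster argued that the boat would carry a penalty over the chair because of eclipsing and an antibonding interaction between the central carbons. The forecaster reasoned that the product would trade a disubstituted fluoroalkene for a trisubstituted one. The forecaster judged that the trifluoromethyl group would move from a tertiary carbon onto a planar alkene carbon. Greater substitution should make the step downhill.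

For the numbers, the level is ωB97M-V/def2-TZVP//B3LYP-D3(BJ)/def2-SVP in the gas phase, the energies are given in electronic energy and a barrier is counted from the reactant at its lowest located minimum, unless something else is named. The calculation finds a barrier of 43.2 kcal/mol at ωB97M-V/def2-TZVP//B3LYP-D3(BJ)/def2-SVP in the gas phase, in electronic energy, above the reactant at its lowest located minimum. The blind forecast of 39.0 kcal/mol for the barrier in electronic energy above the reactant at its lowest located minimum at ωB97M-V/def2-TZVP//B3LYP-D3(BJ)/def2-SVP in the gas phase proved 4.2 kcal/mol too low.

Zero-point energy is the vibrational energy that a molecule keeps even in its lowest vibrational state. With that term included, the step has a barrier of 42.0 kcal/mol at ωB97M-V/def2-TZVP//B3LYP-D3(BJ)/def2-SVP in the gas phase, in electronic energy with zero-point energy, above the reactant at its lowest located minimum. Enthalpy brings a barrier of 41.5 kcal/mol at ωB97M-V/def2-TZVP//B3LYP-D3(BJ)/def2-SVP in the gas phase, in enthalpy, above the reactant at its lowest located minimum. The harmonic free energy comes to a barrier of 43.3 kcal/mol at ωB97M-V/def2-TZVP//B3LYP-D3(BJ)/def2-SVP in the gas phase, in free energy (harmonic, 1 atm), above the reactant at its lowest located minimum. Changing the standard state leaves a barrier of 43.3 kcal/mol at ωB97M-V/def2-TZVP//B3LYP-D3(BJ)/def2-SVP in the gas phase, in free energy (harmonic, 1 M), above the reactant at its lowest located minimum. Grimme's treatment of the low modes brings a barrier of 42.8 kcal/mol at ωB97M-V/def2-TZVP//B3LYP-D3(BJ)/def2-SVP in the gas phase, in free energy (low modes after Grimme, 1 atm), above the reactant at its lowest located minimum. With the same treatment, the other standard state has a barrier of 42.8 kcal/mol at ωB97M-V/def2-TZVP//B3LYP-D3(BJ)/def2-SVP in the gas phase, in free energy (low modes after Grimme, 1 M), above the reactant at its lowest located minimum.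

The step leads to a 0.6 kcal/mol reaction energy at ωB97M-V/def2-TZVP//B3LYP-D3(BJ)/def2-SVP in the gas phase, in electronic energy, between the minima at the two ends of the path. The same path shows a 0.2 kcal/mol reaction energy at B3LYP-D3(BJ)/def2-SVP in the gas phase, in electronic energy, between the minima at the two ends of the path. The step carries a 0.3 kcal/mol reaction energy at ωB97M-V/def2-TZVP//B3LYP-D3(BJ)/def2-SVP in the gas phase, in electronic energy, between the reactant and the product, each at its lowest located minimum. The blind forecast of -6.0 kcal/mol for the reaction energy in electronic energy between the reactant and the product, each at its lowest located minimum at ωB97M-V/def2-TZVP//B3LYP-D3(BJ)/def2-SVP in the gas phase proved 6.3 kcal/mol too low.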